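In `C[C:7](=O)[OH:5].C[C:2](N)=[CH2:9]>>C[C:7](=O)[CH2:9][C@@:2](C)(N)[OH:5]`, C7-C9 forms, O5-C2 forms and C7-O5 breaks. Sorted by what happens to the bonds, this step stands with steps that start from two molecules, from a public data set, recomputed alike, in which likewise a carbon-carbon bond forms, a carbon-oxygen bond forms, a carbon-oxygen bond breaks and a carbon-carbon double bond becomes a single bond. Of a structure only the changing bonds, and which of them have an atom in common, decide on membership; 10 non-hydrogen atoms is the largest member's size.

What are the two molecules? `C[C:7](=O)[OH:5]` is acetic acid: its carboxyl carbon C7 bears a methyl group, a carbonyl oxygen and the hydroxyl oxygen O5. `[CH2:9]=[C:2](C)N` is an enamine: C2 bears a methyl group and an amino group, and it is double-bonded to the methylene end C9.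

Which atoms change partners? The carboxyl carbon takes the methylene end as its new partner, and the hydroxyl oxygen goes to the other alkene carbon. C2-C9 drops to a single bond.

What shape do the reacting atoms take? At the saddle point C7, C9, C2 and O5 form a ring of four atoms.

What is new in the product? In `C[C:7](=O)[CH2:9][C@@:2](C)(N)[OH:5]`, C7 is now a ketone carbon, C9 is a methylene group bridging C7 and C2, and C2 bears the hydroxyl group beside its amino and methyl groups. C2 is a stereocentre as drawn.

How high is the barrier of this step?

Counted from the separated molecules: electronic energies, gas phase, geometries from B3LYP-D3(BJ)/def2-SVP throughout. The barrier of this step: 39.4 kcal/mol at M06-2X/def2-TZVP; 36.1 kcal/mol at ωB97M-V/def2-TZVP; the move, -3.3 kcal/mol. In its class, 179 steps computed alike, the same change comes to -2.8 kcal/mol in the median and to between -4.1 kcal/mol and -1.7 kcal/mol in eight of ten: this step lies inside that span. Take the barrier at M06-2X/def2-TZVP of a next step computed alike and add the median of its class; the barrier at ωB97M-V/def2-TZVP should lie within 1.3 kcal/mol of that: in the class itself that held for eight of ten or more of the steps. If nothing is added, this step's barrier at M06-2X/def2-TZVP is 3.3 kcal/mol off the one at ωB97M-V/def2-TZVP; adding the median gives 36.6 kcal/mol and leaves 0.5 kcal/mol: within the allowance. This step belongs to the 179 steps counted.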